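A: Start with the reactants as drawn, `C/[N:4]=[C:8](/[O:9][c:1]1ccccc1)c1ccccn1` and `C/[N:4]=[C:8](/[O:9][c:1]1ccccc1)c1ccc(C#N)cc1`. In each, a phenyl ring hangs on O9 through its ipso carbon C1, a methyl group sits on N4, and C8 joins N4 to O9.
B: And the step itself?
A: The ring moves from oxygen to nitrogen. C1-N4 forms and C1-O9 breaks. O9-C8 rises to a double bond and C8-N4 drops to a single bond.
B: Where is the one change?
A: On C8: the 2-pyridyl group in one member, the 4-cyanophenyl group in the other. C8 neither gains nor loses a neighbour as drawn, and it is bonded to both N4 and O9. The varied group therefore stands next to the two atoms that carry the moving ring.
B: What would one expect from the structures alone?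
A: The forecaster reasoned that the matter should hang on how willing N4 is to push its lone pair into C1. It argued that a withdrawing group on C8 would drain density from N4 and leave a poorer nucleophile. It expected the 4-cyanophenyl group to withdraw by induction and through the conjugated cyano group. The forecaster thought the 2-pyridyl group would withdraw mostly by induction. The forecaster pictured positive character on C8 at the transition state. The 2-pyridyl case should suffer less from that than the 4-cyanophenyl case. The forecaster concluded that the 2-pyridyl member would have the lower barrier. It guessed a size for the gap as well. Unless something else is named, an energy here is an electronic energy at ωB97M-V/def2-TZVP on geometries from B3LYP-D3(BJ)/def2-SVP in the gas phase, and a barrier is counted from the reactant at its lowest located minimum. On the direction, the blind forecast that the 2-pyridyl member would have the lower barrier holds: the barrier in electronic energy above the reactant at its lowest located minimum at ωB97M-V/def2-TZVP//B3LYP-D3(BJ)/def2-SVP in the gas phase for the 2-pyridyl member, 39.1 kcal/mol, is lower than that for the 4-cyanophenyl member, 41.5 kcal/mol. The blind forecast of 1.5 kcal/mol for the gap by which the 2-pyridyl member would lie below the other, both barriers taken in electronic energy above the reactant at its lowest located minimum at ωB97M-V/def2-TZVP//B3LYP-D3(BJ)/def2-SVP in the gas phase, came out 0.9 kcal/mol too small, which counts as a hit.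
B: Put as one step from member to member?
A: In the calculation, the barrier in electronic energy above the reactant at its lowest located minimum at ωB97M-V/def2-TZVP//B3LYP-D3(BJ)/def2-SVP in the gas phase of the 2-pyridyl member lies 2.4 kcal/mol below that of the 4-cyanophenyl member.
B: Now the transition states. The varied group stands on C8. The bonds to ask about are C1-N4, then C1-O9.
A: Bond orders are Wiberg bond orders in the IAO basis and charges are IAO charges, at B3LYP-D3(BJ)/def2-SVP. With both bonds and the reacting atoms in view, the two members are about the same in the C1-N4 distance, the C1-O9 distance, the charge on C1, the charge on O9 and the charge on N4, all at the transition state.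
B: Where does each saddle point sit on the path?
A: The transition state is central in both members.
B: And the products, `C[N:4]([C:8](=[O:9])c1ccccn1)[c:1]1ccccc1` and `C[N:4]([C:8](=[O:9])c1ccc(C#N)cc1)[c:1]1ccccc1`, with the phenyl ring now on N4?
A: The reaction energy in electronic energy between the separate, relaxed molecules of the two sides at ωB97M-V/def2-TZVP//B3LYP-D3(BJ)/def2-SVP in the gas phase for the 4-cyanophenyl member, -20.7 kcal/mol, and that for the 2-pyridyl member, -20.8 kcal/mol, are about the same.
B: And the barriers at the level of the geometries?
A: The barrier in electronic energy above the reactant at its lowest located minimum at B3LYP-D3(BJ)/def2-SVP in the gas phase for the 2-pyridyl member, 39.1 kcal/mol, is lower than that for the 4-cyanophenyl member, 40.5 kcal/mol.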